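`C/[C:2](C1OCCO1)=[S+:4]\[O-:1].FC(F)(F)[CH:9]=[CH2:8]>>C[C@:2]1(C2OCCO2)[S:4][O:1][C@H:9](C(F)(F)F)[CH2:8]1`

`C/[C:2](C1OCCO1)=[S+:4]\[O-:1].O=C[CH:9]=[CH2:8]>>C[C@:2]1(C2OCCO2)[S:4][O:1][C@H:9](C=O)[CH2:8]1`

The two reactions drawn here belong to one class: read from left to right, each is a 1,3-dipolar cycloaddition of a sulfine (a thiocarbonyl oxide) to an alkene.

Both the trifluoromethyl member and the formyl member start from one and the same sulfine. Its carbon, C2, carries a methyl group and a five-membered cyclic acetal with two ring oxygens, and it is double-bonded to S4. S4 carries O1, and the drawing puts a positive charge on the sulfur and a negative charge on the oxygen. The partner in both reactions is an alkene with a methylene end, C8, and a substituted end, C9. Two new bonds form in each reaction: C2-C8 and O1-C9. C2-S4 drops to a single bond, and C8-C9 drops to a single bond. As drawn, no bond breaks and no atom leaves.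

The one change is the group on C9. In the trifluoromethyl member it is a carbon holding three fluorines; in the formyl member it is an aldehyde group, a carbon holding one hydrogen and a doubly bonded oxygen. This group stands directly on a reacting atom, the alkene carbon that ends up bonded to O1. The products are oxathiolanes, saturated rings of five atoms running C2, S4, O1, C9, C8 and back to C2, with sulfur and oxygen bonded to each other. In each product, C2 keeps its methyl group and acetal, C9 keeps the varied group and one hydrogen, and C8 is a ring methylene.

The geometries come from B3LYP-D3(BJ)/def2-SVP for both levels; the kind of energy and the medium stay the same throughout: electronic energy, in the gas phase; the two barriers have the same kind of zero: the separated molecules; which barrier is the lower is said only for gaps over 1.0 kcal/mol.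

The barriers at B3LYP/def2-SVP are 20.7 kcal/mol for the trifluoromethyl member and 17.8 kcal/mol for the formyl member; between the two lies a gap of 2.9 kcal/mol, the formyl member being the lower.

The trifluoromethyl member's barrier stands at 11.5 kcal/mol and the formyl member's at 8.5 kcal/mol at B3LYP-D3(BJ)/def2-SVP; the gap is 3.0 kcal/mol, and the lower barrier is the formyl member's.

From B3LYP/def2-SVP to B3LYP-D3(BJ)/def2-SVP the trifluoromethyl member's barrier moves by -9.2 kcal/mol and the formyl member's by -9.3 kcal/mol: the gap (the formyl member's barrier less the trifluoromethyl member's) goes from -2.9 kcal/mol to -3.0 kcal/mol and so moves by 0.1 kcal/mol.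

Over 436 counted pairs, made of 356 reactions of this class, the sizes of the moves have these medians: 10.2 kcal/mol for a barrier, 0.6 kcal/mol for a gap; for eight of ten gaps the move is 1.1 kcal/mol or less; of the 280 pairs whose gap is called at B3LYP/def2-SVP, the order at B3LYP-D3(BJ)/def2-SVP is the same in 250, the reverse in none and too close to call in 30; the count takes in this pair too.

When a further pair of the class is taken up, the gap at B3LYP/def2-SVP stands for the gap at B3LYP-D3(BJ)/def2-SVP, give or take 1.1 kcal/mol in eight cases of ten; against a gap's 0.6 kcal/mol, a barrier's own median move is 10.2 kcal/mol: twice as much or more; none of these numbers says how accurate either level is.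

Worked on this pair: a move of 0.1 kcal/mol, within the allowance of 1.1 kcal/mol; the formyl member has the lower barrier at B3LYP/def2-SVP and at B3LYP-D3(BJ)/def2-SVP alike: the order holds.

How often such an estimate holds was counted on some computed cases of the class; for further cases it may hold less often.

A basis as small as def2-SVP describes oxidised sulfur poorly. B3LYP-D3(BJ)/def2-SVP puts the barriers too low: on the same geometries ωB97M-V/def2-TZVP gives 23.3 kcal/mol for the trifluoromethyl member and 21.0 kcal/mol for the formyl member.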